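I start with what is drawn in `Clc1ccc([C@@H:8]([O:1][CH:9]=[CH2:3])[CH:7]=[CH2:5])cc1`. C8 carries three things: the chlorophenyl ring, the ether oxygen O1 and the vinyl group through C7. O1 binds the vinyl carbon C9, and C9 is double-bonded to the methylene end C3. C7 is double-bonded to the other methylene end, C5. The product is `Clc1ccc(/[CH:8]=[CH:7]\[CH2:5][CH2:3][CH:9]=[O:1])cc1`. I commit to the bond changes. C3-C5 forms. O1-C8 breaks. C9-O1 rises to a double bond and gives the aldehyde. C8-C7 rises to a double bond next to the ring. C3-C9 drops to a single bond. C7-C5 drops to a single bond. The reacting atoms form a ring of six atoms at the transition state, a chair.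

How high is the climb? The forecaster reasoned that the cis alkene of the product would cost the chair something. It thought that the aryl group on C8 could spread out the character developing where the oxygen leaves. It expected the chlorine to count for little there. The barrier should then lie under that of an ether without substituents. For the reaction energy, the forecaster argued that the new carbonyl group would supply the driving force. It expected the conjugation of the alkene with the ring to add to it, and it expected the cis geometry to take some back.

Now I need numbers, and a convention comes with them: unless something else is named, an energy here is an electronic energy at ωB97M-V/def2-TZVP on geometries from B3LYP-D3(BJ)/def2-SVP in the gas phase, and a barrier is counted from the reactant at its lowest located minimum. At the saddle point I arrive at a 31.7 kcal/mol barrier in electronic energy above the reactant at its lowest located minimum at ωB97M-V/def2-TZVP//B3LYP-D3(BJ)/def2-SVP in the gas phase. On the height, the blind forecast of 28.0 kcal/mol for the barrier in electronic energy above the reactant at its lowest located minimum at ωB97M-V/def2-TZVP//B3LYP-D3(BJ)/def2-SVP in the gas phase lies 3.7 kcal/mol under the calculated value. The blind forecast of -20.0 kcal/mol for the reaction energy in electronic energy between the separate, relaxed molecules of the two sides at ωB97M-V/def2-TZVP//B3LYP-D3(BJ)/def2-SVP in the gas phase lies 2.0 kcal/mol under the calculated value and counts as a hit.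

Next I walk through the kinds of energy. Zero-point energy is the vibrational energy that a molecule keeps even in its lowest vibrational state. With it I get a 30.7 kcal/mol barrier in electronic energy with zero-point energy above the reactant at its lowest located minimum at ωB97M-V/def2-TZVP//B3LYP-D3(BJ)/def2-SVP in the gas phase. Then the enthalpy: going from electronic energy to enthalpy at B3LYP-D3(BJ)/def2-SVP in the gas phase lowers the barrier, counted from the reactant at its lowest located minimum, by 1.5 kcal/mol. The harmonic treatment yields a 31.9 kcal/mol barrier in free energy (harmonic, 1 atm) above the reactant at its lowest located minimum at ωB97M-V/def2-TZVP//B3LYP-D3(BJ)/def2-SVP in the gas phase. Treating the low modes separately, the calculation has a 31.5 kcal/mol barrier in free energy (low modes after Grimme, 1 atm) above the reactant at its lowest located minimum at ωB97M-V/def2-TZVP//B3LYP-D3(BJ)/def2-SVP in the gas phase. For the other standard state, going from electronic energy to free energy (low modes after Grimme, 1 M) at B3LYP-D3(BJ)/def2-SVP in the gas phase moves the barrier, counted from the reactant at its lowest located minimum, by 0.2 kcal/mol, which counts as about the same.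

Same geometries, other levels: the barrier in electronic energy above the reactant at its lowest located minimum in the gas phase, always with the saddle point and the minima on both sides as optimised at B3LYP-D3(BJ)/def2-SVP, comes to 24.9 kcal/mol at B3LYP-D3(BJ)/def2-SVP, 25.7 kcal/mol at B3LYP/6-31G(d), 24.1 kcal/mol at B3LYP-D3(BJ)/def2-TZVP, 32.2 kcal/mol at M06-2X/def2-TZVP and 31.7 kcal/mol at ωB97M-V/def2-TZVP. Against the geometry's own level, in electronic energy in the gas phase, the change from B3LYP-D3(BJ)/def2-SVP to M06-2X/def2-TZVP//B3LYP-D3(BJ)/def2-SVP raises the barrier, counted from the reactant at its lowest located minimum, by 7.4 kcal/mol.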